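How near can a forecast made from the structures alone come to the barrier and the transition state of this step?

Let us take it slowly, starting with what the forecaster had in front of it. It saw the structures, the bonds that change, the level and the medium. It saw no number of the calculation. Here is the step as drawn: `CC/[CH:1]=[N+:5](/C)[CH2-:8].C[C:3](C)=[CH2:7]>>CC[C@@H:1]1[N:5](C)[CH2:8][C:3](C)(C)[CH2:7]1`.

The step drawn here, read from left to right, is a 1,3-dipolar cycloaddition of an azomethine ylide to an alkene.

Partner A is `[CH2-:8]/[N+:5](C)=[CH:1]\CC`, which bears C1, N5 and C8, and partner B is `[CH2:7]=[C:3](C)C`, which bears C3 and C7.

Read the drawing atom by atom. C1 carries an ethyl group and a hydrogen, N5 carries a methyl group and the formal positive charge, and C8 is a methylene end with the formal negative charge. On the other side, C7 is a bare methylene end, while C3 bears two methyl groups. The new bonds C1-C7 and C8-C3 form, and a five-membered ring closes. As drawn, C1-N5 and C7-C3 each drop to a single bond.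

Now follow the forecaster. From these structures one would expect the filled orbital of partner A to donate into the empty orbital of partner B. The forecaster reasoned that this empty orbital would have its larger lobe on C7, which is probably mistaken, as the donor methyl groups tend to put that lobe on C3. On the forecaster's premise, the C1-C7 bond should be the more developed of the two. The two methyl groups on C3 should keep the C8-C3 distance long. The forecaster expected C1-C7 to be clearly shorter than C8-C3 at the transition state. The forecaster thought that an alkene with no activating group would offer only a weak electronic drive. It reasoned that bringing C8 toward the carbon with the two methyl groups would raise the barrier further. The forecaster judged that a strongly exothermic closure with both new bonds still long would have an early transition state.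

Now we can open the calculation and take the geometry to begin with. The optimised saddle point has C1-C7 at 2.45 Å at the transition state. The forecast of 2.18 Å for C1-C7 came out 0.27 Å too short. The other new bond appears as C8-C3 at 2.48 Å. The forecast of 2.45 Å for C8-C3 came out 0.03 Å too short, which counts as a hit. For scale, the path ends with C1-C7 at 1.55 Å at the product end of the path and C8-C3 at 1.57 Å.

How far have the bonds come at that point? Here by bond order is meant the Wiberg bond order in the IAO basis, by charge the IAO charge, at B3LYP-D3(BJ)/def2-SVP. The transition state carries C1-C7 with a bond order of 0.26 at the transition state and C8-C3 with a bond order of 0.25. The bonds already present in the partners stand at C1-N5 with a bond order of 1.31, C8-N5 with a bond order of 1.31 and C7-C3 with a bond order of 1.63. The two forming bonds have made 25% of their change in bond order on average. The blind forecast that the transition state would be early holds: this is an early transition state.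

What remains is the height of the climb. For the energies, unless something else is named, barriers are counted from the separated molecules and given in electronic energy, in the gas phase, at ωB97M-V/def2-TZVP//B3LYP-D3(BJ)/def2-SVP. Reaching the transition state demands an electronic distortion energy of partner A of 8.9 kcal/mol at B3LYP-D3(BJ)/def2-SVP in the gas phase. The other molecule contributes an electronic distortion energy of partner B of 6.8 kcal/mol at B3LYP-D3(BJ)/def2-SVP in the gas phase. Against these stands an electronic interaction energy of -14.4 kcal/mol between the two distorted partners at the transition state at B3LYP-D3(BJ)/def2-SVP in the gas phase. Over the full step, the calculation has a -70.4 kcal/mol reaction energy between the separate, relaxed molecules of the two sides, in electronic energy at ωB97M-V/def2-TZVP//B3LYP-D3(BJ)/def2-SVP in the gas phase. The climb itself comes out as a 5.0 kcal/mol barrier above the separated molecules, in electronic energy at ωB97M-V/def2-TZVP//B3LYP-D3(BJ)/def2-SVP in the gas phase. The blind forecast of 16.0 kcal/mol for the barrier in electronic energy above the separated molecules at ωB97M-V/def2-TZVP//B3LYP-D3(BJ)/def2-SVP in the gas phase came out 11.0 kcal/mol too high.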